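At the reactant end of the path, before any bond has started to change, the molecule is a single open chain, `C=C/C(=C\C(C)=C=O)c1ccc([N+](=O)[O-])cc1`, and the whole step is drawn as `C[C:1](/[CH:8]=[C:4](/c1ccc([N+](=O)[O-])cc1)[CH:5]=[CH2:6])=[C:3]=O>>C[C:1]1=[CH:8][C:4](c2ccc([N+](=O)[O-])cc2)=[CH:5][CH2:6][C:3]1=O`. The step drawn here, read from left to right, is a six-electron ring closure of a dienylketene to a cyclohexa-2,4-dienone.

Read along the labelled reactant, the chain runs C3, C1, C8, C4, C5, C6. C3 is the ketene carbon: it carries the oxygen and is double-bonded to C1. C1 is joined by a single bond to C8. C8 is double-bonded to C4, C4 is singly bonded to C5, and C5 is double-bonded to C6, the methylene end of the chain. The two ends of this chain of six carbons, C3 and C6, share no bond in the reactant.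

In the product, `C[C:1]1=[CH:8][C:4](c2ccc([N+](=O)[O-])cc2)=[CH:5][CH2:6][C:3]1=O`, they do. C3-C6 forms, and this new bond closes a ring of six atoms: C1, C8, C4, C5, C6 and C3. Every other change in the step is one of bond order, and no bond breaks. C3-C1 drops to a single bond. C1-C8 rises to a double bond. C8-C4 drops to a single bond. C4-C5 rises to a double bond. C5-C6 drops to a single bond. The carbon-oxygen double bond stays on C3 as drawn, and the ketene carbon becomes the ketone carbon of the ring, with C1 and C6 as its ring neighbours. No hydrogen changes its atom: C6 keeps its two hydrogens and stands in the ring as a methylene group between C5 and C3.

The two end structures fix this list of changes. Where along the path the saddle point falls is a separate matter, and the drawings leave it open.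

The groups on the chain are few. C1 bears a methyl group, and C1 stands next to C3, one of the two atoms that become bonded. C8 and C5 bear one hydrogen each. C4 bears a phenyl ring with a nitro group para to the chain, and C5 stands between C4 and C6. In the product, the methyl group stays on C1, now at a ring double bond to C8, and the aryl group stays on C4, now at a ring double bond to C5.

Counted from the minimum at the reactant end of the path, the energies are electronic, at B3LYP-D3(BJ)/def2-SVP in the gas phase; how far a bond has come is measured by the share made of its change in Wiberg bond order from end to end of the path. This step's barrier is 6.4 kcal/mol and its reaction energy -32.2 kcal/mol. The saddle point in numbers: C3-C6 2.23 Å (bond order 0.26). At the saddle point the forming bond has come 25% of its way; its class, 94 steps computed alike, has a median of 28%, with eight of ten from 25% to 29%: this step lies at the lower edge of that span, within a point of its end. These steps split at their median reaction energy, -28.2 kcal/mol: the more downhill half has its saddle points at a median of 27%, the other half at 28%: within a point of each other: in this class the two halves do not part; this step is of the more downhill half. Its class beside two others computed alike, in the order of their median reaction energies; each gives that median and the median of how far the bonds have come at the saddle points: a 1,3-dipolar cycloaddition of an azomethine ylide to an alkene, 258 steps: -43.0 kcal/mol, 27%; this step's class, 94 steps: -28.2 kcal/mol, 28%; a [2+2] cycloreversion of a beta-lactone to a ketene and a carbonyl compound, 143 steps: +25.4 kcal/mol, 62%. Within 3 points of the median of this step's class: there lie eight of ten or more of its steps, and so much a next step of the class has to allow for.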